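How high is the barrier for `CCOC(=O)c1cc[c:9]([O:7]/[CH:2]=[N:5]/C)nc1>>CCOC(=O)c1cc[c:9]([N:5](C)[CH:2]=[O:7])nc1`, and what happens to that number when the level of theory changes?

One bond has to be made and one broken: C9-N5 forms and C9-O7 breaks. Read the left side atom by atom. The ring carbon C9 carries O7, O7 is bonded to C2, C2 carries one hydrogen and a double bond to N5, and N5 carries a methyl group. The ethyl ester stands on the ring carbon para to C9. On the right, C9 carries N5 instead, and C2 is still bonded to both O7 and N5. So the ring moves from oxygen to nitrogen across that chain, O7-C2 rises to a double bond and C2-N5 drops to a single bond.

The step drawn here, read from left to right, is a Chapman rearrangement.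

The calculation located the saddle point and the minima on both sides at B3LYP-D3(BJ)/def2-SVP, in the gas phase. Every other level in this answer is a single point on those structures. That leaves three open questions. How high is the saddle point? What does the dispersion term do to that height? How far does the number differ from one level to the next?

For the numbers, unless something else is named, barriers are counted from the reactant at its lowest located minimum and given in electronic energy, in the gas phase, at B3LYP-D3(BJ)/def2-SVP.

Take the shifts before the barriers, and begin with the dispersion term. Here, at B3LYP-D3(BJ)/def2-SVP, in electronic energy, the D3(BJ) dispersion term moves the barrier, counted from the reactant at its lowest located minimum, by 0.6 kcal/mol: the two values count as about the same.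

Two of the other levels share one functional and differ in basis set. From B3LYP-D3(BJ)/def2-SVP to M06-2X/6-311+G(d,p)//B3LYP-D3(BJ)/def2-SVP the barrier, counted from the reactant at its lowest located minimum, rises by 1.6 kcal/mol; both barriers are in electronic energy in the gas phase. With the second basis set, from B3LYP-D3(BJ)/def2-SVP to M06-2X/def2-TZVP//B3LYP-D3(BJ)/def2-SVP the barrier, counted from the reactant at its lowest located minimum, rises by 2.2 kcal/mol; both barriers are in electronic energy in the gas phase.

The remaining two levels each bring a functional of their own. From B3LYP-D3(BJ)/def2-SVP to ωB97M-V/def2-TZVP//B3LYP-D3(BJ)/def2-SVP the barrier, counted from the reactant at its lowest located minimum, moves by 0.6 kcal/mol: the two values count as about the same; both barriers are in electronic energy in the gas phase. For the last of them, from B3LYP-D3(BJ)/def2-SVP to ωB97X-D/6-311+G(d,p)//B3LYP-D3(BJ)/def2-SVP the barrier, counted from the reactant at its lowest located minimum, moves by 0.6 kcal/mol: the two values count as about the same; both barriers are in electronic energy in the gas phase.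

Now the barriers themselves, in the same order. Keeping the structures of the saddle point and of the minima on both sides as B3LYP-D3(BJ)/def2-SVP gave them, the barrier in electronic energy above the reactant at its lowest located minimum in the gas phase is 37.4 kcal/mol at B3LYP-D3(BJ)/def2-SVP, 38.0 kcal/mol at B3LYP/def2-SVP, 39.0 kcal/mol at M06-2X/6-311+G(d,p), 39.6 kcal/mol at M06-2X/def2-TZVP, 36.8 kcal/mol at ωB97M-V/def2-TZVP and 36.8 kcal/mol at ωB97X-D/6-311+G(d,p).

And where does the product lie against the reactant? First comes a -24.5 kcal/mol reaction energy at B3LYP-D3(BJ)/def2-SVP in the gas phase, in electronic energy, between the reactant and the product, each at its lowest located minimum, and next a -22.9 kcal/mol reaction energy at B3LYP/def2-SVP//B3LYP-D3(BJ)/def2-SVP in the gas phase, in electronic energy, between the reactant and the product, each at its lowest located minimum. Then come a -23.1 kcal/mol reaction energy at M06-2X/6-311+G(d,p)//B3LYP-D3(BJ)/def2-SVP in the gas phase, in electronic energy, between the reactant and the product, each at its lowest located minimum and a -22.0 kcal/mol reaction energy at M06-2X/def2-TZVP//B3LYP-D3(BJ)/def2-SVP in the gas phase, in electronic energy, between the reactant and the product, each at its lowest located minimum. The final pair is a -22.4 kcal/mol reaction energy at ωB97M-V/def2-TZVP//B3LYP-D3(BJ)/def2-SVP in the gas phase, in electronic energy, between the reactant and the product, each at its lowest located minimum and a -24.9 kcal/mol reaction energy at ωB97X-D/6-311+G(d,p)//B3LYP-D3(BJ)/def2-SVP in the gas phase, in electronic energy, between the reactant and the product, each at its lowest located minimum.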